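Question: for the step `[H]/N=[C:1]([C:9](=O)O)\[C:3](N)=[CH:6]/C>>C[CH:6]([C:9](=O)O)[C:3](N)=[C:1]=N`, which bonds change, in what sequence, where does the transition state lie, and how high is the barrier?

Start with the groups on the reacting atoms in `[H]/N=[C:1]([C:9](=O)O)\[C:3](N)=[CH:6]/C`. C1 is an imine carbon: it is doubly bonded to a nitrogen that carries one hydrogen, and it holds the carboxyl carbon C9. C3, its neighbour, carries an amino group and is drawn with a double bond to C6. C6 bears one hydrogen and a methyl group. In the product `C[CH:6]([C:9](=O)O)[C:3](N)=[C:1]=N` the carboxyl group stands on C6, which has four single bonds, and C1 has double bonds on both sides, one to nitrogen and one to C3. The changes can be read from this. C9-C6 forms. C9-C1 breaks. C1-C3 rises to a double bond. C3-C6 drops to a single bond. The reacting atoms C1, C3, C6 and C9 make a ring of four atoms at the transition state.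

What would one expect from the structures alone? The forecaster pictured the carboxyl carbon bridging both ends of the three-carbon chain, and it reasoned that no other intermediate could exist, so the path should run in one stage. The forecaster reasoned that a single bridged event should let the two bonds to C9 change together. The forecaster judged the cumulated product a costly group, and it thought that the conjugation of the reactant would be lost, so the transition state should be late. For the barrier, the forecaster argued that the carbonyl orbitals of the migrating carbon should soften the orbital penalty of such a shift. The forecaster weighed against this the cost of breaking a full carbon-carbon single bond, and it expected the height to follow from these factors set against one another.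

Now follow the path. Two conventions are needed: the level is B3LYP-D3(BJ)/def2-SVP in the gas phase and the energies are given in electronic energy, unless something else is named; a barrier is counted from the minimum at the reactant end of the path; and bond orders are Wiberg bond orders in the IAO basis and charges are IAO charges. Look at the two distances from C9 near the start of the stretch: at 1% of the stretch of the path in which the bonds change the electronic energy at B3LYP-D3(BJ)/def2-SVP in the gas phase is 30.6 kcal/mol above the minimum at the reactant end of the path, with C9-C6 at 2.45 Å (bond order 0.06), C9-C1 at 1.54 Å (0.89). The next thing to watch is the same pair of bonds on the product side of the summit, where at 77% of that stretch the energy is 63.7 kcal/mol, with C9-C6 at 1.61 Å (bond order 0.86), C9-C1 at 1.95 Å (0.30).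

On the sequence of the two bonds, the blind forecast that the two bonds would change together along the path does not hold: along the path C9-C1 lags behind C9-C6. The forecast that the transition state would be late does not hold: judged by how far the bond changes have come, the transition state is central. As for the number of stages, the forecast that the path would run in one stage holds: the path has a single stage.

The summit of the path gives a 76.6 kcal/mol barrier in electronic energy above the minimum at the reactant end of the path at B3LYP-D3(BJ)/def2-SVP in the gas phase. A second level on the same geometries yields a 73.7 kcal/mol barrier in electronic energy above the minimum at the reactant end of the path at ωB97M-V/def2-TZVP//B3LYP-D3(BJ)/def2-SVP in the gas phase. Regarding the height, the blind forecast of 40.0 kcal/mol for the barrier in electronic energy above the minimum at the reactant end of the path at B3LYP-D3(BJ)/def2-SVP in the gas phase lies 36.6 kcal/mol under the calculated value.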